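Let us look at what is drawn on the board. Two dienes, `C[C:4]1=[CH:3][CH:9]=[CH:2]C1` and `CO[C:4]1=[CH:3][CH:9]=[CH:2]C1`, each meet the same alkene, `[CH2:1]=[CH:6]C=O`. The five-membered ring is common to both dienes, and the one thing we change is the group on C4: a methyl group in one member, a methoxy group in the other. C4 is itself a reacting atom at one terminus of the diene. C4-C1 forms there, C2-C6 forms at the other terminus, and the reacting atoms close a ring of six atoms. C1 is the methylene end of the alkene, and C6 is the carbon bearing the aldehyde group. We follow the exo approach in both members, with the aldehyde carbonyl group s-cis to the reacting double bond beside it.

From the structures alone, what would we expect of the group on C4? The forecaster reasoned that both groups push electrons toward the diene and that the methoxy group pushes harder through its oxygen lone pair. That push should raise the occupied frontier level of the diene. The higher level should meet the low-lying acceptor orbital of the alkene more strongly. The forecaster judged that a donor on C4 would gain less at this terminus, but that its advantage would remain. The methoxy member should then have the lower barrier, and the forecaster guessed a size for the gap.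

Barriers are counted from the separated molecules; unless something else is named they are given in electronic energy, in the gas phase, at ωB97M-V/def2-TZVP//B3LYP-D3(BJ)/def2-SVP. The blind forecast that the methoxy member would have the lower barrier does not hold: the barrier in electronic energy above the separated molecules at ωB97M-V/def2-TZVP//B3LYP-D3(BJ)/def2-SVP in the gas phase for the methoxy member, 14.5 kcal/mol, is higher than that for the methyl member, 12.8 kcal/mol. On the size of the gap, the blind forecast of 2.0 kcal/mol for the gap by which the methoxy member would lie below the other, both barriers taken in electronic energy above the separated molecules at ωB97M-V/def2-TZVP//B3LYP-D3(BJ)/def2-SVP in the gas phase, came out 3.7 kcal/mol too large. Set side by side, the barrier in electronic energy above the separated molecules at ωB97M-V/def2-TZVP//B3LYP-D3(BJ)/def2-SVP in the gas phase of the methoxy member lies 1.7 kcal/mol above that of the methyl member.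

Now we turn to the transition states and take the bonds one at a time. Bond orders are Wiberg bond orders in the IAO basis, at B3LYP-D3(BJ)/def2-SVP. C4 carries the group, and C4-C1 is the bond that forms at that atom. Across this pair, the two members are about the same in the C4-C1 distance, the share of its change in bond order that C4-C1 has made and the share of its change in bond order that C2-C6 has made, all at the transition state. The other new bond, C2-C6, forms at the far terminus of the diene. Here the calculation finds that C2-C6 at the transition state of the methyl member, 2.42 Å, is longer than that bond at the transition state of the methoxy member, 2.36 Å. Within a single structure we can lay the two forming bonds beside each other: C4-C1 at the transition state of the methyl member, 2.08 Å, is shorter than C2-C6, 2.42 Å, and C2-C6 at the transition state of the methoxy member, 2.36 Å, is longer than C4-C1, 2.08 Å. At the transition state of the methyl member, C2-C6 is less advanced than C4-C1. As for the place on the path, the transition state is early in both members.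

Where does each step end? The reaction energy in electronic energy between the separate, relaxed molecules of the two sides at ωB97M-V/def2-TZVP//B3LYP-D3(BJ)/def2-SVP in the gas phase for the methyl member, -29.0 kcal/mol, is lower than that for the methoxy member, -26.1 kcal/mol. We close with one more look at the barriers. The barrier in electronic energy above the separated molecules at B3LYP-D3(BJ)/def2-SVP in the gas phase for the methyl member, 6.5 kcal/mol, is lower than that for the methoxy member, 8.2 kcal/mol.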